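Let me read what is drawn. The reaction is `CNC[C:5](=O)[O:3][CH3:4]>>CNC[CH:5]=O.[O:3]=[CH2:4]`. I start at C5. It is a carbonyl carbon, and it carries O3 as a single-bonded ester oxygen. Its other neighbour is a methylene carbon. That methylene carries a nitrogen, and the nitrogen bears a methyl group. So the amine stands one carbon away from C5. O3 links C5 to C4. C4 is a methyl carbon, and H4 is one of its three hydrogens. The right side holds two molecules. The aldehyde `CNC[CH:5]=O` keeps C5 and gains H4. Formaldehyde `[CH2:4]=[O:3]` holds C4 and O3.

Now the bookkeeping. C5-H4 forms. C4-H4 breaks. C5-O3 breaks. O3-C4 gains double-bond character. That makes one new bond and two lost ones. H4 has to go from C4 to C5. The reacting atoms C5, O3, C4 and H4 form a ring of four atoms at the transition state. I commit to that scheme and ask what it should cost.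

The forecaster reasoned that a hydrogen transfer through four atoms would be poorly aligned. The forecaster argued that the methyl group offered nothing to weaken C4-H4. The forecaster thought that C5 would be a poor target for a hydride. The forecaster concluded that the barrier should be high.

The sequence comes next. The forecaster expected the hydrogen transfer to lead. Breaking a strong carbon-hydrogen bond on a plain methyl should be the costly event. C5-O3 cleavage should come once hydride character built up at H4. The forecaster pictured a transition state with C4-H4 substantially stretched and C5-O3 only partly broken. That should place it late on the path. The heavy-atom change would be far along only after the hydrogen had moved. The forecaster expected a single stage through one transition state, with no intermediate or pause.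

Now the calculation. I fix my terms: what follows is electronic energy at B3LYP-D3(BJ)/def2-SVP in the gas phase wherever nothing else is named, with each barrier counted from the minimum at the reactant end of the path. One more convention for the bonds: charges are IAO charges and bond orders are Wiberg bond orders in the IAO basis.

I walk the path from the reactant end. Three distances tell me where I am: the gap between C5 and H4, the bond from C4 to H4, and the bond from C5 to O3. My first stop sits near the start of the stretch. At 2% of the stretch of the path in which the bonds change the electronic energy at B3LYP-D3(BJ)/def2-SVP in the gas phase is 19.4 kcal/mol above the minimum at the reactant end of the path, with C5-H4 at 2.21 Å (bond order 0.00), C4-H4 at 1.10 Å (0.95), C5-O3 at 1.42 Å (0.92).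

Next I want the top of the climb. Where is it? The transition state lies at 63% of the stretch of the path in which the bonds change. What do the three bonds look like at that spot? At 63% of the stretch of the path in which the bonds change the electronic energy at B3LYP-D3(BJ)/def2-SVP in the gas phase is 78.1 kcal/mol above the minimum at the reactant end of the path, with C5-H4 at 1.39 Å (bond order 0.42), C4-H4 at 1.40 Å (0.42), C5-O3 at 1.91 Å (0.36). The blind forecast that the transition state would be late does not hold: judged by how far the bond changes have come, the transition state is central.

Now the height of that saddle point. Here the calculation finds a barrier of 78.1 kcal/mol in electronic energy above the minimum at the reactant end of the path at B3LYP-D3(BJ)/def2-SVP in the gas phase. Beside it stands a barrier of 80.6 kcal/mol in electronic energy above the minimum at the reactant end of the path at ωB97M-V/def2-TZVP//B3LYP-D3(BJ)/def2-SVP in the gas phase. The blind forecast of 75.0 kcal/mol for the barrier in electronic energy above the minimum at the reactant end of the path at B3LYP-D3(BJ)/def2-SVP in the gas phase was 3.1 kcal/mol too low.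

I turn to the sequence. Do the bonds change together or one after the other? Along the path C5-O3 changes before C5-H4. I want each bond's midpoint too. C5-O3 reaches half of its change at 47% of the stretch of the path in which the bonds change; C4-H4 reaches half of its change at 61% of that stretch; C5-H4 reaches half of its change at 64% of that stretch. The blind forecast that C4-H4 would change before C5-O3 along the path has the numbers leaning against it: they put C5-O3 ahead, though not by enough on every measure for a firm call. As for the shape of the path, the forecast that the path would run in one stage holds: along the path the bonds change in one stage.

One more stop remains. I go to the other side of the saddle point and read the same three bonds once again. At 96% of the stretch of the path in which the bonds change the electronic energy at B3LYP-D3(BJ)/def2-SVP in the gas phase is 58.8 kcal/mol above the minimum at the reactant end of the path, with C5-H4 at 1.14 Å (bond order 0.83), C4-H4 at 1.96 Å (0.05), C5-O3 at 2.18 Å (0.09). At 96% of that stretch the path is not yet at its end: the energy there lies 24.1 kcal/mol above the minimum at the product end of the path. The step has a reaction energy of 34.7 kcal/mol in electronic energy between the minima at the two ends of the path at B3LYP-D3(BJ)/def2-SVP in the gas phase.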